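Question: for the step `C[Si:3](C)(C)[CH2:5][C:1](c1ccco1)=[O:4]>>C[Si:3](C)(C)[O:4][C:1](c1ccco1)=[CH2:5]`, how does the computed barrier differ from one level of theory to another when all levels use one set of optimised geometries?

Answer. Start with the groups on the reacting atoms. In the reactant `C[Si:3](C)(C)[CH2:5][C:1](=[O:4])c1ccco1` the silicon Si3 carries three methyl groups and the methylene carbon C5. C5 is bonded to the carbonyl carbon C1, and C1 holds the oxygen O4 and a furyl ring. Silicon and oxygen are thus separated by two atoms, C5 and C1. In the product `[CH2:5]=[C:1]([O:4][Si:3](C)(C)C)c1ccco1` the trimethylsilyl group sits on O4, and C5 has become a terminal methylene end.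

Reading one drawing against the other gives the bond changes. Si3-O4 forms. Si3-C5 breaks. C5-C1 rises to a double bond. C1-O4 drops to a single bond. The furyl ring and the three methyl groups are drawn the same on both sides, so the silyl group alone changes its place, from carbon to oxygen, within one molecule.

How high is the barrier for this migration, and how does the number depend on the level that evaluates it? An energy needs its convention stated: the level is B3LYP-D3(BJ)/def2-SVP in the gas phase and the energies are given in electronic energy, unless something else is named; a barrier is counted from the reactant at its lowest located minimum. The saddle point and the minima on both sides were optimised at that level, and every other level is a single point on those structures.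

The shifts come before the absolute values, taken from the geometry's own level outward. For the one M06-2X level with a Pople basis set, set against B3LYP-D3(BJ)/def2-SVP, M06-2X/6-31G(d)//B3LYP-D3(BJ)/def2-SVP lowers the barrier, counted from the reactant at its lowest located minimum, by 1.5 kcal/mol, both in electronic energy in the gas phase. With the second such basis set, set against B3LYP-D3(BJ)/def2-SVP, M06-2X/6-311+G(d,p)//B3LYP-D3(BJ)/def2-SVP moves the barrier, counted from the reactant at its lowest located minimum, by 0.2 kcal/mol, which counts as about the same, both in electronic energy in the gas phase. For the remaining level with a shift of its own, set against B3LYP-D3(BJ)/def2-SVP, ωB97M-V/def2-TZVP//B3LYP-D3(BJ)/def2-SVP lowers the barrier, counted from the reactant at its lowest located minimum, by 3.5 kcal/mol, both in electronic energy in the gas phase.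

What does the step give back once the saddle point is passed? The calculation finds a -6.1 kcal/mol reaction energy in electronic energy between the separate, relaxed molecules of the two sides at B3LYP-D3(BJ)/def2-SVP in the gas phase. The single point with the triple-zeta basis set yields a -8.3 kcal/mol reaction energy in electronic energy between the separate, relaxed molecules of the two sides at ωB97M-V/def2-TZVP//B3LYP-D3(BJ)/def2-SVP in the gas phase.

What remains is the barrier itself at each level, side by side: on the geometries optimised at B3LYP-D3(BJ)/def2-SVP, the saddle point's and those of the minima on both sides, the barrier in electronic energy above the reactant at its lowest located minimum in the gas phase comes to 34.8 kcal/mol at B3LYP-D3(BJ)/def2-SVP, 35.0 kcal/mol at M06-2X/6-311+G(d,p), 33.4 kcal/mol at M06-2X/6-31G(d), 33.8 kcal/mol at PBE0-D3(BJ)/def2-SVP and 31.4 kcal/mol at ωB97M-V/def2-TZVP.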